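I write the step down: `C1CC1[N+:3](=[CH2:2])[O-:1].C/[CH:6]=[CH:7]/CO>>C[C@H:6]1[CH2:2][N:3](C2CC2)[O:1][C@@H:7]1CO`. Now the left partner. N3 carries a cyclopropyl group, a ring of three carbons, and it bears the formal plus charge. O1 hangs on N3 and bears the formal minus charge. C2 is a methylene end, double-bonded to N3. Now the right partner. C6 and C7 share a double bond, drawn trans. C6 carries a methyl group. C7 carries a hydroxymethyl group. Each of these two carbons also has one hydrogen.

The product has a ring of five atoms: N3, O1, C7, C6 and C2. N3 and O1 have no formal charge there. N3 keeps its cyclopropyl group, C6 its methyl group, C7 its hydroxymethyl group. C2 bears two hydrogens and sits between N3 and C6. O1 sits between N3 and C7. C6 and C7 are stereocentres as drawn.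

The step drawn here, read from left to right, is a 1,3-dipolar cycloaddition of a nitrone to an alkene.

I read the bonds off the two sides. Two bonds form: C2-C6 and O1-C7. So the methylene end joins the carbon with the methyl group, and O1 joins the carbon with the hydroxymethyl group. Both new bonds end on a carbon with a substituent, and the cyclopropyl group sits on N3, next to both C2 and O1. C2-N3 drops to a single bond. C6-C7 drops to a single bond. That much I can commit to from the drawing alone.

Now I need numbers. The level is B3LYP-D3(BJ)/def2-SVP in the gas phase, the energies are given in electronic energy and a barrier is counted from the complex of the two partners, unless something else is named. By bond order is meant the Wiberg bond order in the IAO basis. Along the path the bonds change in one stage.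

I keep my eye on C2 and C6, and on O1 and C7. Once 3% of the stretch of the path in which the bonds change lies behind, the electronic energy at B3LYP-D3(BJ)/def2-SVP in the gas phase has come to 7.6 kcal/mol above the complex of the two partners; C2-C6 measures 2.67 Å (bond order 0.06), O1-C7 measures 2.60 Å (0.05).

Where does the transition state lie? The transition state comes at 48% of the stretch of the path in which the bonds change.

How high does it stand? The calculation gives an 18.0 kcal/mol barrier above the complex of the two partners, in electronic energy at B3LYP-D3(BJ)/def2-SVP in the gas phase. Beside it stands a 20.3 kcal/mol barrier above the complex of the two partners, in electronic energy at ωB97M-V/def2-TZVP//B3LYP-D3(BJ)/def2-SVP in the gas phase.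

Is it early, central or late? Early or late is judged here by the bond orders: on average the two forming bonds have come 41% of their way at the transition state (early under 40%, late over 60%), which makes it central; the place on the way, in per cent of the stretch, is a second measure.

Back to C2-C6 and O1-C7. Once 49% of the stretch of the path in which the bonds change lies behind, the electronic energy at B3LYP-D3(BJ)/def2-SVP in the gas phase has come to 18.1 kcal/mol above the complex of the two partners; C2-C6 measures 2.05 Å (bond order 0.48), O1-C7 measures 2.19 Å (0.33).

From the point at 49% of that stretch the energy has 33.9 kcal/mol yet to fall to the minimum at the product end of the path. Next comes a -15.8 kcal/mol reaction energy between the minima at the two ends of the path, in electronic energy at B3LYP-D3(BJ)/def2-SVP in the gas phase.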